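`C/[N:3]=[N+:6](\C)[N-:1]c1c(F)c(F)c(F)c(F)c1F.[CH:5]#[CH:2]`

The bonds of this reaction change inside a ring of five atoms: N1, N6 and N3 from one molecule, C2 and C5 from the other. The nitrogen component, `C/[N:3]=[N+:6](\C)[N-:1]c1c(F)c(F)c(F)c(F)c1F`, is an open chain of three nitrogen atoms. Its central atom, N6, carries a formal positive charge and a methyl group. N3, at one end of the chain, carries a second methyl group and is joined to N6 by a double bond. N1, at the other end, carries a formal negative charge and a pentafluorophenyl group, whose ring is attached to N1 through its one carbon without fluorine. The two ends of the chain therefore bear different groups. The other molecule, `[CH:5]#[CH:2]`, is ethyne: C2 and C5 are joined by a triple bond, and each bears a single hydrogen and no other group.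

The two ends of the nitrogen chain add across that triple bond. In this one step N3-C5 forms and N1-C2 forms, N3-N6 drops to a single bond, and C5-C2 drops from a triple to a double bond. The drawn product, `C[N:3]1[N:6](C)[N:1](c2c(F)c(F)c(F)c(F)c2F)[CH:2]=[CH:5]1`, is a neutral five-membered ring with no formal charges on its nitrogen atoms. Its ring runs N3, N6, N1, C2, C5 and back to N3, with three nitrogen atoms in a row and one double bond, between the two carbons. Each group stays on the atom that bore it in the chain: the methyl groups on N3 and N6, the pentafluorophenyl group on N1. C2 and C5 each keep their hydrogen, and C2 is now the neighbour of the nitrogen bearing the pentafluorophenyl group, C5 the neighbour of a nitrogen bearing a methyl group.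

36 reactions that we have computed ourselves make up a card of this reaction's class: each, as drawn, a 1,3-dipolar cycloaddition of an azimine to an alkyne, each with a path that joins its two ends; all of them pair an azimine with an internal alkyne or ethyne; the card was counted without this reaction, of which the same holds. At ωB97M-V/def2-TZVP//B3LYP-D3(BJ)/def2-SVP in the gas phase, all energies are electronic; a barrier counts from the separated molecules. The card's barriers have a median of 13.7 kcal/mol, which is the card's estimate for this reaction; eight of ten lie between 8.0 kcal/mol and 21.5 kcal/mol. The card's test on itself: each member is left out in turn and given the median of the others; the mean absolute error is 3.5 kcal/mol, and 53% of the estimates lie within two kcal/mol. For this reaction the calculation gives a barrier of 23.1 kcal/mol. Against the card's middle eight tenths this barrier lies over the span's upper end. The estimate is 9.4 kcal/mol too low; this miss is larger than the card's mean error, 3.5 kcal/mol. At the saddle point, N3-C5 measures 2.08 Å to 2.20 Å in eight of ten of the card's reactions; the estimate, their median, is 2.16 Å, the calculated length 2.04 Å, 0.12 Å apart; N1-C2 measures 2.12 Å to 2.22 Å in eight of ten of the card's reactions; the estimate, their median, is 2.19 Å, the calculated length 2.20 Å, 0.01 Å apart. To within 0.03 Å the estimate makes the two forming bonds equally long, whereas the calculation has N1-C2 as the longer. The saddle point is early, judged by how far the bond changes have come.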